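What barrier, which bond lengths and what kind of transition state belong to the step `CCOC(=O)C[S:6]C.C1CC1[CH2:2][Cl:8]>>CCOC(=O)C[S@@+:6](C)[CH2:2]C1CC1.[Cl-:8]`?

The forecaster pictured a direct backside displacement, with S6 attacking C2 from the side opposite Cl8. The step drawn here, read from left to right, is a bimolecular alkylation of a sulfide by an alkyl halide to a sulfonium salt. Partner A is `CCOC(=O)C[S:6]C`, which bears S6, and partner B is `[Cl:8][CH2:2]C1CC1`, which bears C2 and Cl8. S6 carries a methyl group and a methylene that bears the ester group, and C2 is a primary carbon joined to a three-membered ring. The two partners are neutral, and the products are a sulfonium cation and a chloride anion.

The forecaster reasoned that the ester group would withdraw electron density through the adjacent methylene and make the sulfur a weaker nucleophile. That effect should push the barrier up. The forecaster reasoned that the small ring would do little to hinder backside approach. Its bent bonds could donate into the electron deficiency developing at C2, and that should lower the barrier slightly. The forecaster judged that a moderate leaving group and the intrinsically slow attack of a neutral sulfur would add to the barrier. At the transition state, C2-Cl8 should be stretched well beyond its normal length. S6-C2 should be extended by a comparable fraction of a normal single bond. The forecaster reasoned that polar solvent would pull the charge-separated side down in energy, and that the transition state should not be strongly late. It concluded that the transition state would be central, with both partial bonds extended alike.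

The calculation now takes these questions in turn. Along the path the bonds change in one stage. On the energies, barriers are counted from the complex of the two partners; unless something else is named they are given in free energy (low modes after Grimme, 1 M), in a conductor-like polarizable continuum model of acetonitrile, at ωB97M-V/def2-TZVP//B3LYP-D3(BJ)/ma-def2-SVP (with p functions on hydrogen); the geometries were optimised in that medium too. The whole step comes with a -0.1 kcal/mol reaction energy in free energy (low modes after Grimme, 1 M) between the minima at the two ends of the path at ωB97M-V/def2-TZVP//B3LYP-D3(BJ)/ma-def2-SVP (with p functions on hydrogen) in a conductor-like polarizable continuum model of acetonitrile. The path between those minima carries a barrier in free energy (low modes after Grimme, 1 M) above the complex of the two partners at ωB97M-V/def2-TZVP//B3LYP-D3(BJ)/ma-def2-SVP (with p functions on hydrogen) in a conductor-like polarizable continuum model of acetonitrile that comes to 24.3 kcal/mol. The blind forecast of 26.0 kcal/mol for the barrier in free energy (low modes after Grimme, 1 M) above the complex of the two partners at ωB97M-V/def2-TZVP//B3LYP-D3(BJ)/ma-def2-SVP (with p functions on hydrogen) in a conductor-like polarizable continuum model of acetonitrile came out 1.7 kcal/mol too high, which counts as a hit.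

Next come the geometries. The breaking bond starts from C2-Cl8 at 1.85 Å at the reactant end of the path and reaches C2-Cl8 at 2.58 Å at the transition state. For this bond, the forecast of 2.40 Å for C2-Cl8 came out 0.18 Å too short. The forming bond passes through S6-C2 at 2.61 Å on its way to S6-C2 at 1.85 Å at the product end of the path. The blind forecast of 2.35 Å for S6-C2 at the transition state came out 0.26 Å too short. The three reacting atoms make an angle S6-C2-Cl8 of 154° at the transition state.

Which partner gives electrons and which takes them? The gap from the HOMO of partner B to the LUMO of partner A at B3LYP-D3(BJ)/ma-def2-SVP (with p functions on hydrogen), 7.2 eV, is larger than the gap from the HOMO of partner A to the LUMO of partner B at B3LYP-D3(BJ)/ma-def2-SVP (with p functions on hydrogen), 6.5 eV. The bond orders are of Wiberg's kind, in the IAO basis and the charges are IAO charges, at B3LYP-D3(BJ)/ma-def2-SVP (with p functions on hydrogen). Partner A has given up 0.24 e of charge at the transition state, and partner B has taken up 0.24 e of charge at the transition state. The attacking sulfur shows 0.08 e on S6 at the reactant end of the path and 0.25 e on S6 at the transition state. The central carbon shows -0.19 e on C2 at the reactant end of the path and -0.08 e on C2 at the transition state. The departing chlorine shows -0.20 e on Cl8 at the reactant end of the path and -0.76 e on Cl8 at the transition state.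

How far have the two bonds come at the saddle point? The optimised structure has an S6-C2 bond order of 0.30 and a C2-Cl8 bond order of 0.30. S6-C2 stands at 32% of its change in bond order, and C2-Cl8 stands at 69% of its change in bond order. At the transition state, S6-C2 is less advanced than C2-Cl8. On average the two forming and breaking bonds stand at 50% of their change in bond order at the transition state. The blind forecast that the transition state would be central holds: the transition state is central.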